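In `COC(=O)[C:9](C#N)=[N+:4]=[N-:7]`, the reacting carbon C9 bears two groups besides its nitrogen: a methyl ester group, joined through its carbonyl carbon, and a cyano group, joined through its carbon. C9 carries no hydrogen. It is double-bonded to N4, and N4 is double-bonded to the terminal nitrogen N7; N4 carries the formal positive charge and N7 the formal negative charge. In `C1CC1[C:8]#[CH:1]`, the two reacting carbons are the ends of a triple bond: C8 bears a cyclopropyl group, and the terminal carbon C1 bears one hydrogen. The reaction as drawn is `COC(=O)[C:9](C#N)=[N+:4]=[N-:7].C1CC1[C:8]#[CH:1]>>COC(=O)[C@@:9]1(C#N)[N:4]=[N:7][C:8](C2CC2)=[CH:1]1`. As drawn, from left to right, this step is a 1,3-dipolar cycloaddition of a diazo compound to an alkyne.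

The product holds every atom of both molecules, and nothing leaves in this step. Two bonds form, each joining an end of one molecule to an end of the other. C9-C1 joins the carbon that bears the ester and cyano groups to the alkyne carbon that bears the hydrogen. N7-C8 joins the terminal nitrogen to the alkyne carbon that bears the cyclopropyl group. Of the bonds already present, C9-N4 drops to a single bond. C1-C8, a triple bond in the alkyne, is drawn as a double bond in the product. The ester, cyano and cyclopropyl groups hold no labelled atoms, and each remains attached to the carbon that bore it. The product contains one new ring, closed through C9, N4, N7, C8 and C1. In that ring N4 and N7 carry no formal charge, and C9 now bears four different neighbours: the ester group, the cyano group, N4 and C1. The product is drawn with one defined configuration at C9.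

Counted from the separated molecules; in this class two molecules meet at the saddle point; all at B3LYP-D3(BJ)/def2-SVP, geometries and harmonic frequencies too, as ideal gases at 298.15 K and 1 atm each. From electronic to Gibbs free energy a barrier adds three changes: zero-point energy, thermal enthalpy, and entropy times minus the temperature. This reaction's barrier: 16.6 kcal/mol in electronic energy, 28.9 kcal/mol in free energy; the correction is +12.3 kcal/mol. By itself the entropy term is +12.0 kcal/mol: two molecules that moved freely are one unit at the saddle point, and that motion is now vibration. In the 227 reactions counted for this class the median correction is +12.8 kcal/mol, four in five from +11.6 kcal/mol to +14.4 kcal/mol; here it lies inside that range. Adding 12.8 kcal/mol to the electronic barrier of each of these reactions gave the one in free energy to within 1.6 kcal/mol in at least four cases in five: the margin to keep. Here: 29.4 kcal/mol by the sum, 28.9 kcal/mol by the calculation: 0.5 kcal/mol apart, inside the margin.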